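I start with what is drawn. The diene is `[CH2:4]=[CH:2][CH:8]=[CH2:6]`, four carbons in a row, with methylene ends C4 and C6 and nothing but hydrogen on any of them. The partner is `O=C1[CH:5]=[CH:1]C(=O)C(Br)=C1`, a six-membered ring with two carbonyl groups. C1 and C5 are joined by a double bond, and each of them stands next to a carbonyl carbon. The other ring double bond carries the bromine. I commit to the bond changes. C4-C5 forms. C6-C1 forms. C2-C8 rises to a double bond, while C4-C2, C8-C6 and C5-C1 each drop to a single bond. The reacting atoms make a ring of six at the saddle point, and the approach is exo. The product is `O=C1C=C(Br)C(=O)[C@@H]2CC=CC[C@H]12`.

How high would I set the climb without a machine? The forecaster reasoned that the two carbonyl groups beside C1 and C5 pull electron density out of that double bond. It thought that the bromine adds a further pull. The diene should pay something to coil up, but the forecaster judged that the partner's activation counts for more. For the reaction energy, the forecaster argued that turning two pi bonds into two sigma bonds should release a lot. It expected the fused product and the interrupted conjugation of the quinone to trim that release.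

Now I need a convention: energies are given in electronic energy at ωB97M-V/def2-TZVP//B3LYP-D3(BJ)/def2-SVP in the gas phase, unless something else is named, and a barrier is counted from the separated molecules. For this saddle point I get a barrier of 15.3 kcal/mol in electronic energy above the separated molecules at ωB97M-V/def2-TZVP//B3LYP-D3(BJ)/def2-SVP in the gas phase. On the climb, the blind forecast of 14.0 kcal/mol for the barrier in electronic energy above the separated molecules at ωB97M-V/def2-TZVP//B3LYP-D3(BJ)/def2-SVP in the gas phase lies 1.3 kcal/mol under the calculated value and counts as a hit. Across to the product stands a reaction energy in electronic energy between the separate, relaxed molecules of the two sides at ωB97M-V/def2-TZVP//B3LYP-D3(BJ)/def2-SVP in the gas phase that comes to -45.2 kcal/mol. The blind forecast of -35.0 kcal/mol for the reaction energy in electronic energy between the separate, relaxed molecules of the two sides at ωB97M-V/def2-TZVP//B3LYP-D3(BJ)/def2-SVP in the gas phase lies 10.2 kcal/mol over the calculated value.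

Same saddle point, next kind of energy. Vibrations at rest come in, and I write a barrier of 17.2 kcal/mol in electronic energy with zero-point energy above the separated molecules at ωB97M-V/def2-TZVP//B3LYP-D3(BJ)/def2-SVP in the gas phase. Thermal terms give a barrier of 16.4 kcal/mol in enthalpy above the separated molecules at ωB97M-V/def2-TZVP//B3LYP-D3(BJ)/def2-SVP in the gas phase. Next I write a barrier of 30.0 kcal/mol in free energy (harmonic, 1 atm) above the separated molecules at ωB97M-V/def2-TZVP//B3LYP-D3(BJ)/def2-SVP in the gas phase. The free energy of activation is the free energy of the saddle point minus that of the starting molecules, and it is the quantity that enters a rate. With the soft vibrations treated apart, it is a barrier of 30.5 kcal/mol in free energy (low modes after Grimme, 1 atm) above the separated molecules at ωB97M-V/def2-TZVP//B3LYP-D3(BJ)/def2-SVP in the gas phase. Changing the standard state leaves a barrier of 28.6 kcal/mol in free energy (low modes after Grimme, 1 M) above the separated molecules at ωB97M-V/def2-TZVP//B3LYP-D3(BJ)/def2-SVP in the gas phase.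

Now I keep the geometries and change the level: with the saddle point and the minima on both sides kept as optimised at B3LYP-D3(BJ)/def2-SVP, the barrier in electronic energy above the separated molecules in the gas phase comes to 9.0 kcal/mol at B3LYP-D3(BJ)/def2-SVP, 8.2 kcal/mol at B3LYP-D3(BJ)/6-31G(d), 14.3 kcal/mol at M06-2X/def2-TZVP and 15.3 kcal/mol at ωB97M-V/def2-TZVP. Against the geometry's own level, going from B3LYP-D3(BJ)/def2-SVP to M06-2X/def2-TZVP//B3LYP-D3(BJ)/def2-SVP, in electronic energy in the gas phase, raises the barrier, counted from the separated molecules, by 5.3 kcal/mol. For the other small basis, going from B3LYP-D3(BJ)/def2-SVP to B3LYP-D3(BJ)/6-31G(d)//B3LYP-D3(BJ)/def2-SVP, in electronic energy in the gas phase, moves the barrier, counted from the separated molecules, by 0.8 kcal/mol, which counts as about the same.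

Solvent is the final item. For toluene, going from the gas phase to the SMD (solvation model based on density) continuum model of toluene at B3LYP-D3(BJ)/def2-SVP, in electronic energy, moves the barrier, counted from the separated molecules, by 0.1 kcal/mol, which counts as about the same. For acetonitrile, going from the gas phase to the SMD (solvation model based on density) continuum model of acetonitrile at B3LYP-D3(BJ)/def2-SVP, in electronic energy, moves the barrier, counted from the separated molecules, by 0.8 kcal/mol, which counts as about the same.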